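`N#Cc1ccc([N:3]=[N+:6]=[N-:7])cc1.C[CH:8]=[CH2:9]>>C[C@H:8]1[N:3](c2ccc(C#N)cc2)[N:6]=[N:7][CH2:9]1`

`N#Cc1ccc([N:3]=[N+:6]=[N-:7])cc1.CO[CH:8]=[CH2:9]>>CO[C@H:8]1[N:3](c2ccc(C#N)cc2)[N:6]=[N:7][CH2:9]1`

The two reactions shown share their class: either one, taken from left to right as drawn, is a 1,3-dipolar cycloaddition of an azide to an alkene.

Same in both: the left-hand side holds one aryl azide, a benzene ring carrying a cyano group para to the azide chain N3, N6, N7, which is attached through N3. Beside it stands an alkene, with C8 double-bonded to C9 and C9 a methylene end. Two molecules on the left, one on the right: a ring of five atoms, running N3, N6, N7, C9, C8 and back to N3. Two bonds form, alike in both members. N3-C8 joins the aryl-bearing nitrogen to the substituted alkene carbon, and N7-C9 joins the end nitrogen of the azide to the methylene end. The N3-N6 bond drops to a single bond, and so does the C8-C9 bond. No pair of atoms loses its connection altogether. The plus charge on N6 and the minus charge on N7 are gone: the right-hand side carries no formal charges.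

The one change is the group on C8. The methyl member has a methyl group there, joined through its carbon; the methoxy member has a methoxy group, joined through its oxygen. On the left-hand side the group sits directly on C8, an alkene carbon and one of the atoms whose bonds change. On the right-hand side it is on that same atom, now a ring carbon bonded to N3, C9, the group and one hydrogen, which puts the group on the ring atom between N3 and C9.

Only the medium changes; the reaction energies stay electronic and at B3LYP-D3(BJ)/def2-SVP; lower means further towards the negative; at 1.0 kcal/mol or less apart, two reaction energies are too close to call; reactants and products keep their gas-phase structures, and the solvent model is applied to these in a single-point calculation; either member's reaction energy is a difference between the separate, relaxed molecules of the two sides: right-hand side less left-hand side. For the reaction energy in the gas phase the calculation returns -29.7 kcal/mol for the methyl member and -29.2 kcal/mol for the methoxy member; with a difference of 0.5 kcal/mol no lower member is named. The methyl member has a reaction energy of -32.2 kcal/mol in a conductor-like polarizable continuum model of acetonitrile, the methoxy member one of -30.4 kcal/mol, so that the methyl member lies 1.8 kcal/mol lower. The difference, the methoxy member's reaction energy less the methyl member's, is what a formal exchange would cost or give: the methoxy member's reaction forwards together with the methyl member's backwards. As the medium changes, the methyl member's reaction energy shifts by -2.5 kcal/mol, the methoxy member's by -1.2 kcal/mol; with its sign, the difference is +0.5 kcal/mol before and +1.8 kcal/mol after the change, 1.3 kcal/mol apart. In this class, where 837 pairs of 758 reactions are counted, the median sizes are 1.0 kcal/mol for the shift of a reaction energy and 0.5 kcal/mol for the change of a difference; in eight pairs out of ten the change stays at 1.3 kcal/mol or less; for the 574 pairs that can be ranked in the gas phase, the ranking in the conductor-like model of acetonitrile is the same in 505, reversed in 8 and too close to call in 61; the pairs counted for the class include this pair. For a pair of the class that was not counted, take the difference in the conductor-like model of acetonitrile to be its value in the gas phase: within 1.3 kcal/mol of that value eight times out of ten; the lower member stays the lower in 505 of 574 pairs that can be ranked; single reaction energies are shifted at least twice as much, 1.0 kcal/mol against 0.5 kcal/mol in the median; what is measured is the change of medium, not the error of the continuum model. This pair: a change of 1.3 kcal/mol in the difference, within the 1.3 kcal/mol that covers eight pairs in ten; no ranking can be given in the gas phase; in the conductor-like model of acetonitrile the methyl member is the lower.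

How often such an estimate holds was counted on some computed cases of the class; for further cases it may hold less often.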